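`Br[C:9]([CH:1]=[CH2:8])=[CH2:3].CC(C)(C)[C:4](c1ccccc1)=[S:6]`

Let us start with what the drawing puts in front of us. In the diene, bromine sits on the inner carbon C9, and its neighbour C1 carries one hydrogen, while C3 and C8 are the two methylene ends. In the thiocarbonyl partner, C4 carries a tert-butyl group and a phenyl group beside its double bond to S6. Here is the reaction as drawn: `Br[C:9]([CH:1]=[CH2:8])=[CH2:3].CC(C)(C)[C:4](c1ccccc1)=[S:6]>>CC(C)(C)[C@@:4]1(c2ccccc2)[CH2:8][CH:1]=[C:9](Br)[CH2:3][S:6]1`.

As drawn, from left to right, this step is a hetero-Diels-Alder reaction of a diene with a thiocarbonyl compound.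

Two bonds form, C8-C4 and C3-S6. C1-C9 rises to a double bond, and C8-C1, C9-C3 and C4-S6 each drop to a single bond. The product ring has six atoms, and bromine stays on C9. The transition state is exo, with the reacting atoms in a ring of six.

We hold that one saddle point fixed from here on. What number do we call its barrier? How far apart do the kinds of energy stand, and how far apart do the levels of theory?

Unless something else is named, barriers are counted from the separated molecules and given in electronic energy, in the gas phase, at ωB97M-V/def2-TZVP//B3LYP-D3(BJ)/def2-SVP. On that footing, the calculation places the saddle point with a barrier that comes to 14.9 kcal/mol above the separated molecules, in electronic energy at ωB97M-V/def2-TZVP//B3LYP-D3(BJ)/def2-SVP in the gas phase.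

Now we walk through the kinds of energy, one term at a time. Zero-point energy is the vibrational energy that a molecule retains even at absolute zero. With that term included, we write down a barrier that comes to 16.1 kcal/mol above the separated molecules, in electronic energy with zero-point energy at ωB97M-V/def2-TZVP//B3LYP-D3(BJ)/def2-SVP in the gas phase. Enthalpy comes next, with a barrier that comes to 15.7 kcal/mol above the separated molecules, in enthalpy at ωB97M-V/def2-TZVP//B3LYP-D3(BJ)/def2-SVP in the gas phase. Then we reach free energy, and the board shows a barrier that comes to 29.7 kcal/mol above the separated molecules, in free energy (harmonic, 1 atm) at ωB97M-V/def2-TZVP//B3LYP-D3(BJ)/def2-SVP in the gas phase. Giving the low modes their own treatment, we arrive at a barrier that comes to 30.7 kcal/mol above the separated molecules, in free energy (low modes after Grimme, 1 atm) at ωB97M-V/def2-TZVP//B3LYP-D3(BJ)/def2-SVP in the gas phase.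

The standard state is the remaining choice on our list. Taking the harmonic treatment again, we now have a barrier that comes to 27.8 kcal/mol above the separated molecules, in free energy (harmonic, 1 M) at ωB97M-V/def2-TZVP//B3LYP-D3(BJ)/def2-SVP in the gas phase. With the low-mode treatment, the entry is a barrier that comes to 28.8 kcal/mol above the separated molecules, in free energy (low modes after Grimme, 1 M) at ωB97M-V/def2-TZVP//B3LYP-D3(BJ)/def2-SVP in the gas phase.

Now we leave the geometries alone and change the level of theory. Side by side, with the saddle point and the minima on both sides kept as optimised at B3LYP-D3(BJ)/def2-SVP, the barrier in electronic energy above the separated molecules in the gas phase comes to 8.0 kcal/mol at B3LYP-D3(BJ)/def2-SVP, 11.0 kcal/mol at B3LYP-D3(BJ)/def2-TZVP, 5.9 kcal/mol at PBE0-D3(BJ)/def2-SVP, 15.4 kcal/mol at ωB97X-D/def2-TZVP and 14.9 kcal/mol at ωB97M-V/def2-TZVP. Let us take the shifts one at a time. For the triple-zeta basis on the same functional, set against B3LYP-D3(BJ)/def2-SVP, B3LYP-D3(BJ)/def2-TZVP//B3LYP-D3(BJ)/def2-SVP raises the barrier, counted from the separated molecules, by 3.0 kcal/mol; both barriers are in electronic energy in the gas phase. Turning to the next functional, set against B3LYP-D3(BJ)/def2-SVP, PBE0-D3(BJ)/def2-SVP//B3LYP-D3(BJ)/def2-SVP lowers the barrier, counted from the separated molecules, by 2.1 kcal/mol; both barriers are in electronic energy in the gas phase. The remaining entry on the board is this one: set against B3LYP-D3(BJ)/def2-SVP, ωB97X-D/def2-TZVP//B3LYP-D3(BJ)/def2-SVP raises the barrier, counted from the separated molecules, by 7.4 kcal/mol; both barriers are in electronic energy in the gas phase.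

Where does the step lead? The step delivers a -25.2 kcal/mol reaction energy between the minima at the two ends of the path, in electronic energy at B3LYP-D3(BJ)/def2-SVP in the gas phase. It also carries a -30.2 kcal/mol reaction energy between the minima at the two ends of the path, in electronic energy at ωB97M-V/def2-TZVP//B3LYP-D3(BJ)/def2-SVP in the gas phase.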